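Bonds to make and break in `C1CC[CH:2]=[N+:9]([O-:6])C1.COC(=O)[C:7]#[N:3]>>COC(=O)[C:7]1=[N:3][C@@H:2]2CCCC[N:9]2[O:6]1`: C2-N3 and O6-C7 form, C2-N9 drops to a single bond, and N3-C7 goes from a triple to a double bond. The step drawn here, read from left to right, is a 1,3-dipolar cycloaddition of a nitrone to a nitrile.

Left side, two molecules. `[O-:6][N+:9]1=[CH:2]CCCC1` is a six-membered cyclic nitrone: N9 sits in the ring, carries the formal plus charge and holds O6, which carries the formal minus charge. C2 is the ring carbon double-bonded to N9, and it bears one hydrogen and a ring methylene. `COC(=O)[C:7]#[N:3]` is methyl cyanoformate: a cyano group, C7 triple-bonded to N3, with C7 attached directly to the carbonyl carbon of a methyl ester group.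

Right side, one molecule: `COC(=O)[C:7]1=[N:3][C@@H:2]2CCCC[N:9]2[O:6]1`. No bond is drawn as breaking outright. C2 now carries its hydrogen, N3, N9 and the ring methylene, and it is drawn as a defined stereocentre. C7 carries N3, O6 and the ester group. The formal charges are gone. The new five-membered ring shares the edge C2-N9 with the six-membered ring.

The two levels differ in how the energy is computed, not in the structures: the geometries are those of B3LYP-D3(BJ)/def2-SVP; electronic energies in the gas phase are used throughout; reaction energies are differences between the separate, relaxed molecules of the two sides. This step's reaction energy reads -27.7 kcal/mol at B3LYP-D3(BJ)/def2-SVP and -20.2 kcal/mol at B3LYP-D3(BJ)/def2-TZVP: the reaction energy shifts by +7.5 kcal/mol. Among the 67 steps counted for this class, the median shift is +7.3 kcal/mol, with eight of ten between +6.0 kcal/mol and +8.2 kcal/mol; this step is among those counted and lies inside that span. With a further step of this class in hand, the reaction energy at B3LYP-D3(BJ)/def2-TZVP is estimated as the one at B3LYP-D3(BJ)/def2-SVP plus 7.3 kcal/mol, with a margin of 1.3 kcal/mol, that span's farthest reach from its median; such a margin covers the move from one level to the other and says nothing of the error left at the second. On this step: -27.7 kcal/mol plus 7.3 kcal/mol gives -20.4 kcal/mol; at B3LYP-D3(BJ)/def2-TZVP the calculation gives -20.2 kcal/mol, a gap of 0.2 kcal/mol, inside the margin.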